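Which bonds change between which atoms in the step `COC(=O)[C:9]1=[C:8](c2ccc(Cl)cc2)[N:4](C)[C:5](=[O:1])[C:2]1=[O:7]>>COC(=O)[C:9](/[C:8](c1ccc(Cl)cc1)=[N:4]/C)=[C:2]=[O:7].[C-:5]#[O+:1]`, and what does each reacting atom bear once it is over?

The reactant `COC(=O)[C:9]1=[C:8](c2ccc(Cl)cc2)[N:4](C)[C:5](=[O:1])[C:2]1=[O:7]` is built on a five-membered ring of one nitrogen and four carbons, running N4, C5, C2, C9, C8 and back to N4. N4 bears a methyl group. C8 bears a para-chlorophenyl group, and C9 bears a methyl ester group. C5 and C2 are neighbouring carbonyl carbons, with O1 on C5 and O7 on C2, and C5 stands between N4 and C2. C9 and C8 share the one carbon-carbon double bond of the ring.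

The step drawn here, read from left to right, is a loss of carbon monoxide from a pyrrole-2,3-dione to an imidoylketene.

The atoms that leave are C5 and O1. Two bonds break, N4-C5 and C5-C2, and these are the two ring bonds at C5, so the five-membered ring is gone from the products. Every bond in the products joins atoms that are already bonded in the reactant. The double bond C5-O1 of the reactant is a triple bond in the carbon monoxide `[C-:5]#[O+:1]`, which is drawn with a formal negative charge on C5 and a formal positive charge on O1. The other product is the open-chain `C/[N:4]=[C:8](/[C:9](=[C:2]=[O:7])C(=O)OC)c1ccc(Cl)cc1`. In it, N4-C8 rises to a double bond, giving an imine unit in which N4 bears the methyl group and C8 the para-chlorophenyl group. C9-C8 drops to a single bond. C2-C9 rises to a double bond, and C2, with O7 double-bonded to it, is now the central carbon of the ketene unit. C9 is the ketene's other carbon and bears the methyl ester group and the imine carbon C8.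

Counted from the reactant at its lowest located minimum: electronic energies, gas phase, geometries from B3LYP-D3(BJ)/def2-SVP throughout.

Between B3LYP/def2-SVP and B3LYP-D3(BJ)/def2-SVP this step's barrier moves by -0.8 kcal/mol: from 46.6 kcal/mol to 45.8 kcal/mol.

For that change the class's median is -0.6 kcal/mol over 125 steps computed alike; eight of ten lie between -1.1 kcal/mol and -0.2 kcal/mol; this step lies inside that span.

A next step of this class computed alike: its barrier at B3LYP/def2-SVP plus the class's median, give or take 0.5 kcal/mol, is what to expect at B3LYP-D3(BJ)/def2-SVP: it held in eight of ten or more of these steps.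

For this step the sum is 46.0 kcal/mol and the barrier at B3LYP-D3(BJ)/def2-SVP 45.8 kcal/mol: 0.2 kcal/mol apart, within the allowance; taken as it is, the barrier at B3LYP/def2-SVP misses that at B3LYP-D3(BJ)/def2-SVP by 0.8 kcal/mol; this step is itself among the 125 steps counted.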